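Question: which bonds change in the step `CCC(=O)[C:1](/[CH:9]=[N:7]/C)=[CH:2]/[O:8][SiH:4](C)C>>CCC(=O)/[C:1](=[CH:9]/[N:7](C)[SiH:4](C)C)[CH:2]=[O:8]`, and how high is its barrier in the calculation? Si4 sits on O8 and bears one hydrogen and two methyl groups. N7 bears a methyl group, C2 and C9 each bear one hydrogen, and C1 bears a propanoyl group, whose carbon-oxygen double bond is drawn unchanged on both sides. The step drawn here, read from left to right, is a 1,5-shift of a silyl group from oxygen to nitrogen.

The reactant `CCC(=O)[C:1](/[CH:9]=[N:7]/C)=[CH:2]/[O:8][SiH:4](C)C` is one open-chain molecule, and no ring is drawn in it. Its chain of five reacting atoms runs from O8 through C2, C1 and C9 to N7. In this chain O8 is singly bonded to C2, C2 is double-bonded to C1, C1 is singly bonded to C9, and C9 is double-bonded to N7. Silicon is bonded to O8 at one end of the chain, and N7 at the other end has no bond to silicon.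

Two bonds to Si4 are involved in the step: the N7-Si4 bond forms and the O8-Si4 bond breaks. Within the chain, C2-O8 rises to a double bond, N7-C9 drops to a single bond, and C1-C2 drops to a single bond.

The product `CCC(=O)/[C:1]([CH:2]=[O:8])=[CH:9]/[N:7](C)[SiH:4](C)C` is also open-chain. What is new in it is the N7-Si4 bond, which gives N7 three single bonds: to Si4, to C9 and to its methyl group. C2 now bears a double bond to O8 and forms an aldehyde group, O8 bears no silicon, and C9 stands in the carbon-carbon double bond of the chain.

Both barriers are electronic energies in the gas phase, counted from the reactant at its lowest located minimum, on geometries from B3LYP-D3(BJ)/def2-SVP. 2.0 kcal/mol at B3LYP-D3(BJ)/def2-SVP, 2.0 kcal/mol at ωB97M-V/def2-TZVP: this step's barrier moves by 0.0 kcal/mol between the two. The 45 steps of its class computed alike show 0.0 kcal/mol in the median for that change, eight of ten between -0.7 kcal/mol and +1.3 kcal/mol: this step lies inside that span. Between B3LYP-D3(BJ)/def2-SVP and ωB97M-V/def2-TZVP the class's median move is small, 0.0 kcal/mol: on a next step of this class computed alike it is the allowance that counts: 1.3 kcal/mol around the barrier at B3LYP-D3(BJ)/def2-SVP with the median added, as in eight of ten or more of these steps. For this step the sum is 2.0 kcal/mol and the barrier at ωB97M-V/def2-TZVP 2.0 kcal/mol: 0.0 kcal/mol apart, within the allowance; with nothing added the two barriers lie 0.0 kcal/mol apart; this step is one of the 45 steps counted.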